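`Fc1c(F)c(F)c(/[C:8]([CH:10]=[CH2:5])=[CH:6]/[CH:7]=[CH:3]\[CH3:9])c(F)c1F>>Fc1c(F)c(F)c([C:8](=[CH:10]/[CH3:5])/[CH:6]=[CH:7]\[CH:3]=[CH2:9])c(F)c1F`

`CC(C)(C)O/[C:8]([CH:10]=[CH2:5])=[CH:6]/[CH:7]=[CH:3]\[CH3:9]>>CC(C)(C)O[C:8](=[CH:10]/[CH3:5])/[CH:6]=[CH:7]\[CH:3]=[CH2:9]`

The two reactions shown share their class: either one, taken from left to right as drawn, is a [1,7]-sigmatropic hydrogen shift.

Both the pentafluorophenyl member and the tert-butoxy member are built on one open chain of seven carbons, linked in the order C5, C10, C8, C6, C7, C3, C9. On the left-hand side of each reaction this chain is a triene with a methylene end at C5 and a methyl end at C9, and H9 is one of the hydrogens of that methyl end. On the right-hand side C5 is the methyl end, holding the former H9, and C9 is the methylene end. The right-hand side has the bond H9-C5, which the left-hand side lacks, and the bond H9-C9 is gone. Within the chain, C9-C3, C7-C6 and C8-C10 rise to double bonds, and C3-C7, C6-C8 and C10-C5 drop to single bonds. The one group that is changed is the substituent on C8: a pentafluorophenyl ring, bonded through a ring carbon, in the pentafluorophenyl member, and a tert-butoxy group, bonded through its oxygen, in the tert-butoxy member. On both sides of each reaction this group stands directly on C8, an atom whose bonds to C6 and C10 change. It is two bonds from C5 and four bonds from C9, the two carbons between which H9 changes place.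

Neither kind of energy has structures of its own: structures and harmonic frequencies are those of B3LYP-D3(BJ)/def2-SVP; what is compared throughout is the reaction energy at B3LYP-D3(BJ)/def2-SVP in the gas phase; either member's reaction energy is a difference between the reactant and the product, each at its lowest located minimum: right-hand side less left-hand side; a difference of 1.0 kcal/mol or less is too close to call; above that, the lower reaction energy is the more negative or less positive one; each free energy is that of ideal gases at 1 atm and 298.15 K.

The reaction energies in electronic energy are 2.3 kcal/mol (the pentafluorophenyl member) and 0.9 kcal/mol (the tert-butoxy member); the two differ by 1.4 kcal/mol, with the tert-butoxy member the lower.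

Taken in free energy, the reaction energy is 2.5 kcal/mol in the pentafluorophenyl member's case and 1.5 kcal/mol in the tert-butoxy member's: a difference of 1.0 kcal/mol, too close to call.

The difference, the tert-butoxy member's reaction energy less the pentafluorophenyl member's, is itself a reaction energy: that of a formal exchange, the tert-butoxy member's reaction run forwards and the pentafluorophenyl member's run backwards.

The shifts from electronic energy to free energy are +0.2 kcal/mol (the pentafluorophenyl member) and +0.6 kcal/mol (the tert-butoxy member); the difference reads -1.4 kcal/mol in electronic energy and -1.0 kcal/mol in free energy and so changes by 0.4 kcal/mol.

For 140 pairs from 63 reactions of the class, a reaction energy shifts by 0.3 kcal/mol in the median, a difference by 0.5 kcal/mol (sizes only); eight in ten differences change by 0.8 kcal/mol at most; a lower member is named in electronic energy in 90 pairs; in free energy that member stays lower in 80, gives way in none, and the call is too close in 10; this pair is part of that count.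

If the pair is a new one of this class, estimate the difference in free energy by the one in electronic energy; eight times out of ten the two lie within 0.8 kcal/mol; in 80 of the 90 ranked pairs the lower member stays the same; for a single reaction energy the median shift, 0.3 kcal/mol, is not above the 0.5 kcal/mol by which a difference changes; the 0.8 kcal/mol reflects how the differences scatter, not how accurate the harmonic treatment is.

The rule, applied to this pair, misses by 0.4 kcal/mol, within the 0.8 kcal/mol allowed; in electronic energy the lower reaction energy belongs to the tert-butoxy member; in free energy the call is too close.

How often such an estimate holds was counted on some computed cases of the class; for further cases it may hold less often.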